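`C[C@@:5]1(c2c(F)c(F)c(F)c(F)c2F)[CH:3]=[CH:7][O:6]1>>C/[C:5](c1c(F)c(F)c(F)c(F)c1F)=[CH:3]/[CH:7]=[O:6]`

`C[C@@:5]1(c2ccc([N+](=O)[O-])cc2)[CH:3]=[CH:7][O:6]1>>C/[C:5](c1ccc([N+](=O)[O-])cc1)=[CH:3]/[CH:7]=[O:6]`

The two reactions drawn here belong to one class: read from left to right, each is a four-electron ring opening of a 2H-oxete.

Same in the pentafluorophenyl member and the 4-nitrophenyl member: a four-membered ring of three carbons and one oxygen, with one double bond inside it between two of the carbons and a methyl group on the saturated ring carbon. Now with labels. C5 is that saturated carbon; it carries the methyl group and an aryl group, and it is bonded to O6 and C3 in the ring. C3 and C7 are the two ring CH carbons, joined by the drawn double bond, and C7 is bonded to O6.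

The drawn change on these four atoms is identical in the two members. O6-C5 breaks, and that is the one bond that breaks. No new bond forms between atoms that were unconnected. The rest happens in bonds already there: O6-C7 rises to a double bond, C3-C5 rises to a double bond, and C7-C3 drops to a single bond.

The one thing changed is the aryl group on C5. The pentafluorophenyl member has a benzene ring with fluorine on all five free positions; the 4-nitrophenyl member has a benzene ring with a nitro group opposite the point of attachment and hydrogen on the other four positions. The varied group is attached directly to a reacting atom: C5, the carbon at which O6-C5 breaks.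

Each product is an open chain, an unsaturated aldehyde: O6 is the carbonyl oxygen on C7, C3 links C7 to C5, and C5 still holds the methyl group and the varied aryl group.

Either member's barrier starts from the reactant at its lowest located minimum; gaps of 1.0 kcal/mol or less are left uncalled; electronic energy and the gas phase hold for every barrier here; one set of geometries, from B3LYP-D3(BJ)/def2-SVP, serves both levels.

At B3LYP-D3(BJ)/def2-SVP the calculation gives 23.9 kcal/mol for the pentafluorophenyl member and 22.4 kcal/mol for the 4-nitrophenyl member; the gap is 1.5 kcal/mol, and the lower barrier is the 4-nitrophenyl member's.

The barriers at B3LYP-D3(BJ)/def2-TZVP are 21.9 kcal/mol for the pentafluorophenyl member and 20.0 kcal/mol for the 4-nitrophenyl member: the 4-nitrophenyl member has the lower one, by 1.9 kcal/mol.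

With the change of level the pentafluorophenyl member's barrier moves by -2.0 kcal/mol and the 4-nitrophenyl member's by -2.4 kcal/mol; the 4-nitrophenyl member's barrier less the pentafluorophenyl member's makes a gap of -1.5 kcal/mol before the change and of -1.9 kcal/mol after, a move of 0.4 kcal/mol.

With 368 pairs of 264 reactions of this class counted, a single barrier moves by a median of 1.8 kcal/mol, the gap of a pair by a median of 0.3 kcal/mol, signs left aside; eight of ten gaps keep within 0.6 kcal/mol; the order that is called at B3LYP-D3(BJ)/def2-SVP, in 296 pairs, stands at B3LYP-D3(BJ)/def2-TZVP in 291, is turned round in none and is too close to call in 5; this pair is one of those counted.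

When a further pair of the class is taken up, the gap at B3LYP-D3(BJ)/def2-TZVP is usually found within 0.6 kcal/mol of the gap at B3LYP-D3(BJ)/def2-SVP; a single barrier is another matter: its median move, 1.8 kcal/mol, is at least twice the gap's, 0.3 kcal/mol; what is counted is how the change of level carries through a pair, not the error of either level.

This pair's own move of the gap, 0.4 kcal/mol, lies within the 0.6 kcal/mol of eight in ten; the 4-nitrophenyl member has the lower barrier at B3LYP-D3(BJ)/def2-SVP and at B3LYP-D3(BJ)/def2-TZVP alike: the order holds.

How often such an estimate holds was counted on some computed cases of the class; for further cases it may hold less often.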